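`C[CH2:9][C@H:2](C#N)[O:6][CH:4]=[O:3]`

I start with the ester as drawn. C2 carries the cyano group and the ester oxygen O6. O6 is bonded to C4, and C4 is double-bonded to O3. Next door to C2 stands C9, which carries a methyl group and the hydrogen H9. So H9 and O6 stand on neighbouring carbons.

I write the step out: `C[CH2:9][C@H:2](C#N)[O:6][CH:4]=[O:3]>>C/[CH:9]=[CH:2]\C#N.[O:6]=[CH:4][OH:3]`.

The step drawn here, read from left to right, is an ester pyrolysis (syn elimination of an acid from a carboxylic or carbonic ester).

Now I count the changes. The H9-O3 bond forms. The H9-C9 bond breaks, and C2-O6 breaks as well. C9-C2 rises to a double bond. O6-C4 rises to a double bond, and C4-O3 drops to a single bond. O3 ends up carrying the hydrogen, and O6 ends up as the double-bonded oxygen of the acid. At the saddle point the reacting atoms form a ring of six atoms: H9, O3, C4, O6, C2 and C9.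

The saddle point and the minima on both sides were optimised at B3LYP-D3(BJ)/def2-SVP in gas phase. I take that as my base. Every other level here is a single point on those structures.

Three questions are open. How high is the saddle point above the ester at the base level? How far does that number differ at each other level? What does the reaction energy come to at each of them?

Unless the sentence names something else, read every energy as electronic energy at B3LYP-D3(BJ)/def2-SVP in the gas phase and every barrier as measured from the reactant at its lowest located minimum.

I go through the levels by name. I begin with the level that shares its functional with the base level and has another basis set. From B3LYP-D3(BJ)/def2-SVP to B3LYP-D3(BJ)/6-31G(d)//B3LYP-D3(BJ)/def2-SVP the barrier, counted from the reactant at its lowest located minimum, rises by 2.2 kcal/mol; both barriers are in electronic energy in the gas phase.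

Now I change functional and basis set at once. From B3LYP-D3(BJ)/def2-SVP to M06-2X/6-311+G(d,p)//B3LYP-D3(BJ)/def2-SVP the barrier, counted from the reactant at its lowest located minimum, rises by 8.9 kcal/mol; both barriers are in electronic energy in the gas phase.

The remaining level brings yet another functional and another basis set. From B3LYP-D3(BJ)/def2-SVP to ωB97M-V/def2-TZVP//B3LYP-D3(BJ)/def2-SVP the barrier, counted from the reactant at its lowest located minimum, rises by 6.4 kcal/mol; both barriers are in electronic energy in the gas phase.

Those are the shifts. I write the barriers down in the same order, beginning with the base level. For this saddle point, the barrier in electronic energy above the reactant at its lowest located minimum in the gas phase, always with the saddle point and the minima on both sides as optimised at B3LYP-D3(BJ)/def2-SVP, comes to 48.0 kcal/mol at B3LYP-D3(BJ)/def2-SVP, 50.2 kcal/mol at B3LYP-D3(BJ)/6-31G(d), 56.9 kcal/mol at M06-2X/6-311+G(d,p) and 54.4 kcal/mol at ωB97M-V/def2-TZVP.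

One question is left, and I keep the same order for it. The ester and its two products show a reaction energy that comes to 11.7 kcal/mol between the separate, relaxed molecules of the two sides, in electronic energy at B3LYP-D3(BJ)/def2-SVP in the gas phase.

Next comes a reaction energy that comes to 14.7 kcal/mol between the separate, relaxed molecules of the two sides, in electronic energy at B3LYP-D3(BJ)/6-31G(d)//B3LYP-D3(BJ)/def2-SVP in the gas phase.

Then I have a reaction energy that comes to 10.8 kcal/mol between the separate, relaxed molecules of the two sides, in electronic energy at M06-2X/6-311+G(d,p)//B3LYP-D3(BJ)/def2-SVP in the gas phase.

I end on a reaction energy that comes to 10.5 kcal/mol between the separate, relaxed molecules of the two sides, in electronic energy at ωB97M-V/def2-TZVP//B3LYP-D3(BJ)/def2-SVP in the gas phase.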